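The forecaster could see the structures, the bonds that change and what was asked, and it could see no number of the calculation: no energy, no length, no bond order. What stood before it was this step: `COC(=O)C[C:1]1=[C:5](Cl)[CH2:2][C:7](=[O:6])[CH2:8]1>>COC(=O)C[C:1]([C:5](Cl)=[CH2:2])=[CH2:8].[C-:7]#[O+:6]`. As drawn, from left to right, this step is a cheletropic loss of carbon monoxide from a cyclic ketone to a diene.

What can anyone read off that drawing? The ketone is a five-membered ring. C7 carries the carbonyl oxygen O6 and is bonded to the two methylene carbons C2 and C8. C1 and C5 share the ring double bond. C5 bears the chlorine, and C1 bears the side chain that ends in the methyl ester. Going from left to right, C2-C7 and C8-C7 break. C2-C5 rises to a double bond, C1-C8 rises to a double bond, C7-O6 rises to a triple bond, and C5-C1 drops to a single bond. The fragment lost is carbon monoxide, `[C-]#[O+]`. The fragment that remains is the diene `C=C(Cl)C(=C)CC(=O)OC`.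

The drawing leaves three things unknown: the height of the barrier, the lengths of the two breaking bonds at the transition state, and where along the path that transition state stands. The forecaster reasoned that the step should be costly because two strong carbon-carbon single bonds must loosen in one motion. It thought that the gain in conjugation would arrive only near the end. The forecaster judged that the chlorine on C5 and the side chain on C1 would lower the barrier only slightly. From these considerations it guessed a figure for the barrier. The forecaster argued that the chlorine on C5 would make C2 better able to carry developing polarised character. It expected C2-C7 to be the longer of the two breaking bonds at the saddle point, and it expected C8-C7 to be somewhat shorter. The forecaster judged that the transition state would be central because the step should be endothermic and the bonds should be well stretched by then.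

Is there a saddle point at all, and of what kind? The calculation locates one with a single imaginary frequency of 501i cm-1.

How far have the two ring bonds stretched? Any answer needs a starting value, and the calculation begins with C2-C7 measuring 1.54 Å at the reactant end of the path and C8-C7 measuring 1.53 Å. The optimised structure then has C2-C7 measuring 2.15 Å at the transition state. The forecast of 2.25 Å for C2-C7 is 0.10 Å longer than the calculated value and counts as a hit. For the other ring bond, the calculation finds C8-C7 measuring 2.10 Å. The forecast of 2.15 Å for C8-C7 is 0.05 Å longer than the calculated value and counts as a hit. C2-C7 at the transition state, 2.15 Å, is longer than C8-C7, 2.10 Å.

What do the bonds themselves say, apart from their lengths? Bond orders are Wiberg bond orders in the IAO basis and charges are IAO charges, at B3LYP-D3(BJ)/def2-SVP. Here the bond order of C2-C7 at the transition state, 0.39, and that of C8-C7, 0.42, are about the same. What of the bonds that remain in the carbon frame? The same structure carries a bond order of 1.41 for C2-C5 at the transition state and a bond order of 1.39 for C1-C8, beside a bond order of 1.35 for C5-C1. The carbon-oxygen bond comes to a bond order of 2.25 for C7-O6. The departing carbon can be traced as well, and the calculation sets C7 with a charge of 0.40 e at the reactant end of the path against C7 with a charge of 0.21 e at the transition state.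

Which of the two ring bonds carries the motion across the saddle point? C2-C7 makes up 46% of the stretching of the two breaking bonds in the imaginary mode, and C8-C7 makes up 54% of the stretching of the two breaking bonds in the imaginary mode.

How far has each of them come? C2-C7 has made 59% of its change in bond order at the transition state, and C8-C7 has made 57% of its change in bond order. At the transition state, C2-C7 and C8-C7 are about equally far along. The two breaking bonds have made 58% of their change in bond order on average at the transition state. The blind forecast that the transition state would be central holds: the transition state is central. Does anything interrupt the path between its two ends? Along the path the bonds change in one stage.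

That leaves the energy, where each number depends on a convention that has to be stated. Unless something else is named, an energy here is an electronic energy at ωB97M-V/def2-TZVP on geometries from B3LYP-D3(BJ)/def2-SVP in the gas phase, and a barrier is counted from the reactant at its lowest located minimum. What does the whole step cost once the two molecules have separated? The calculation gives a reaction energy of 27.1 kcal/mol in electronic energy between the separate, relaxed molecules of the two sides at ωB97M-V/def2-TZVP//B3LYP-D3(BJ)/def2-SVP in the gas phase.

How much does a surrounding medium shift the climb? Going from the gas phase to the SMD (solvation model based on density) continuum model of toluene at B3LYP-D3(BJ)/def2-SVP, in electronic energy, raises the barrier, counted from the reactant at its lowest located minimum, by 3.3 kcal/mol. Going from the gas phase to the SMD (solvation model based on density) continuum model of acetonitrile at B3LYP-D3(BJ)/def2-SVP, in electronic energy, raises the barrier, counted from the reactant at its lowest located minimum, by 4.0 kcal/mol.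

Finally the height itself: how much does it depend on the functional chosen? The barrier in electronic energy above the reactant at its lowest located minimum in the gas phase, always with the saddle point and the minima on both sides as optimised at B3LYP-D3(BJ)/def2-SVP, comes to 55.2 kcal/mol at B3LYP-D3(BJ)/def2-SVP, 56.2 kcal/mol at M06-2X/def2-TZVP, 60.2 kcal/mol at PBE0-D3(BJ)/def2-TZVP, 61.5 kcal/mol at ωB97X-D/def2-TZVP and 58.2 kcal/mol at ωB97M-V/def2-TZVP. The blind forecast of 47.0 kcal/mol for the barrier in electronic energy above the reactant at its lowest located minimum at ωB97M-V/def2-TZVP//B3LYP-D3(BJ)/def2-SVP in the gas phase lies 11.2 kcal/mol under the calculated value.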